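The reactant `C=[C:7]([C:8](N)=O)[C:5](N)=[O:2]` carries two primary amide groups on one alkene carbon, C7, whose other partner is a terminal methylene group. One amide is attached through its carbonyl carbon C8. The other is attached through C5, which bears an amino group and the carbonyl oxygen O2. In the product `C=[C:7]=[C:5](N)[O:2][C:8](N)=O` the carbamoyl group has moved from carbon to oxygen. C8-C7 breaks and C8-O2 forms. C5-C7 rises to a double bond, so that C7 becomes the middle carbon of a cumulated pair of double bonds, and C5-O2 drops to a single bond. The reacting atoms C7, C5, O2 and C8 make up a ring of four atoms at the transition state.

What would one expect from these structures alone? The forecaster reasoned that C8 is electrophilic and that the lone pairs of O2 could begin to add to it while C8 is still attached to C7. It reasoned that C8-O2 would therefore change before C8-C7. The forecaster thought that attack and detachment would overlap in a single continuous motion, so the path should run in one stage. The forecaster judged that trading a conjugated alkene with two amide groups for a cumulene should be costly, so the product should lie above the reactant. The transition state was therefore expected to be late. For the barrier, the forecaster argued that a four-centre shift of this type should cost more than a typical pericyclic step, and that the amino groups would soften it somewhat.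

Following the path needs two conventions. On the energies, energies are given in electronic energy at B3LYP-D3(BJ)/def2-SVP in the gas phase, unless something else is named, and a barrier is counted from the minimum at the reactant end of the path. On the bonds, the bond orders are of Wiberg's kind, in the IAO basis.

The pair to watch throughout is the one that C8 makes with its old and its new partner. On the way up from the reactant end, at 26% of the stretch of the path in which the bonds change the electronic energy at B3LYP-D3(BJ)/def2-SVP in the gas phase is 49.5 kcal/mol above the minimum at the reactant end of the path, with C8-O2 at 2.03 Å (bond order 0.14), C8-C7 at 1.76 Å (0.79). The next thing to look for is the place where the energy reaches its maximum. The top of the path corresponds to a barrier in electronic energy above the minimum at the reactant end of the path at B3LYP-D3(BJ)/def2-SVP in the gas phase that comes to 73.8 kcal/mol, and a single-point energy on the same geometry yields a barrier in electronic energy above the minimum at the reactant end of the path at ωB97M-V/def2-TZVP//B3LYP-D3(BJ)/def2-SVP in the gas phase that comes to 73.9 kcal/mol. Set against the first of these, the blind forecast of 52.0 kcal/mol for the barrier in electronic energy above the minimum at the reactant end of the path at B3LYP-D3(BJ)/def2-SVP in the gas phase lies 21.8 kcal/mol under the calculated value.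

Where does this maximum lie along the path? The transition state comes at 62% of the stretch of the path in which the bonds change. The blind forecast that the transition state would be late holds: judged by how far the bond changes have come, the transition state is late.

Now the sequence of the two bonds at C8. C8-C7 is half changed at 54% of the stretch of the path in which the bonds change, and C8-O2 is half changed at 57% of that stretch. The blind forecast that C8-O2 would change before C8-C7 along the path stays open: the calculation does not settle it. As to the number of stages, the forecast that the path would run in one stage holds: along the path the bonds change in one stage.

What remains is the product end, where the carbamoyl group sits on O2 and the cumulene is in place: at 98% of the stretch of the path in which the bonds change the electronic energy at B3LYP-D3(BJ)/def2-SVP in the gas phase is 56.4 kcal/mol above the minimum at the reactant end of the path, with C8-O2 at 1.42 Å (bond order 0.86), C8-C7 at 2.56 Å (0.02).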